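Student: How high is the barrier when the ethyl group in `C=C(C=[N+]=[C-]C)CC` moves over to the ylide carbon, and what does the transition state look like?

Tutor: Let us begin with what a forecaster could see before any number existed, and what stayed hidden. Visible were the two drawn structures, `C=[C:5]([CH:9]=[N+:6]=[C-:1]C)[CH2:3]C` on one side and `C=[C:5]=[CH:9]/[N:6]=[C:1](/C)[CH2:3]C` on the other, and the list of bonds that change. Hidden were every energy, every length at the saddle point and every bond order.

Read the drawings yourself. In the reactant, C3 is the methylene carbon of an ethyl group and it is attached to C5. C5 also carries a terminal methylene group through a double bond, and it is joined to C9. From C9 the chain runs on to N6, which bears the formal positive charge, and then to C1, which bears the formal negative charge and a methyl group. In the product C3 is attached to C1. So C3-C5 breaks and C3-C1 forms. The chain from C5 through C9 and N6 to C1 stays joined throughout, and the ethyl group travels from one end of it to the other.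

Now the forecast. The forecaster reasoned that C1 would be a willing taker of a new bond, and that this should reduce the cost of making C3-C1. It expected the product to be the more stable partner by a wide margin. Against this, the forecaster argued that moving a saturated carbon should be costly in itself, since C3-C5 was thought to be an ordinary single bond with nothing to weaken it. The forecaster also judged that the orbital overlap along such a shift would be poor. Weighing both sides, it expected a barrier made tolerable by the accepting carbon. For the geometry, the forecaster pictured C3-C5 stretched beyond a single bond but still holding on, and it expected C3-C1 to be long still. The transition state should then be central.

What does the calculation say about the geometry? At the start, the optimised structure has C3-C5 at 1.51 Å at the reactant end of the path. At the saddle point the migrating carbon is found with C3-C5 at 2.06 Å at the transition state. On that distance, the forecast of 2.00 Å for C3-C5 is 0.06 Å shorter than the calculated value and counts as a hit. The other contact of the migrating carbon is C3-C1 at 2.22 Å. The forecast of 2.20 Å for C3-C1 is 0.02 Å shorter than the calculated value and counts as a hit. When the shift is over, the new bond stands as C3-C1 at 1.52 Å at the product end of the path.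

Lengths tell only part of it, and bond orders tell how far each bond has come. A word on definitions: the bond orders are of Wiberg's kind, in the IAO basis and the charges are IAO charges, at B3LYP-D3(BJ)/def2-SVP. By that count, C3-C5 has made 51% of its change in bond order at the transition state, and C3-C1 has made 40% of its change in bond order. For the pair, the two forming and breaking bonds have made 46% of their change in bond order on average. As to where the saddle point lies, the blind forecast that the transition state would be central holds: the transition state is central.

That leaves your question about the height. The convention comes before the value: barriers are counted from the minimum at the reactant end of the path; unless something else is named they are given in electronic energy, in the gas phase, at ωB97M-V/def2-TZVP//B3LYP-D3(BJ)/def2-SVP. The two ends of the path are separated by a -12.5 kcal/mol reaction energy in electronic energy between the minima at the two ends of the path at ωB97M-V/def2-TZVP//B3LYP-D3(BJ)/def2-SVP in the gas phase. For the climb itself, the calculation gives a barrier in electronic energy above the minimum at the reactant end of the path at ωB97M-V/def2-TZVP//B3LYP-D3(BJ)/def2-SVP in the gas phase that comes to 69.1 kcal/mol. Set against this number, the blind forecast of 27.0 kcal/mol for the barrier in electronic energy above the minimum at the reactant end of the path at ωB97M-V/def2-TZVP//B3LYP-D3(BJ)/def2-SVP in the gas phase lies 42.1 kcal/mol under the calculated value.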